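Start with what you can read off the drawing, the groups on and next to the reacting atoms: `C[C:3]([CH3:6])=[C:1](C)[CH-:8][N+:10]#[C:7]c1ccccc1>>C[C:3](=[CH2:6])/[C:1](C)=[CH:8]\[N:10]=[CH:7]\c1ccccc1`. As drawn, from left to right, this step is a [1,6] shift of hydrogen from a methyl group, cis to the dipole on the far carbon of the vinyl group, to the nitrile carbon of a C-vinyl nitrile ylide, giving a 2-azatriene. What sits on C7 in the reactant? A phenyl group, and C7 is triply bonded to N10, which bears the formal positive charge. Next along comes C8, with one hydrogen and the formal negative charge. C8 is joined to C1, which carries a methyl group of its own. C1 is double-bonded to C3, and C3 holds two methyl groups, one of which is C6 with its hydrogens, H6 among them. Which bonds change? H6 passes from C6 to C7: the H6-C6 bond breaks and the H6-C7 bond forms. C6-C3 rises to a double bond. C3-C1 drops to a single bond. C1-C8 rises to a double bond. What do you have in the product? A neutral chain with no formal charges, in which C7 bears the phenyl group and the former H6 and is double-bonded to N10, and C6 is a methylene end on C3. A barrier is counted from the reactant at its lowest located minimum; barriers are told in electronic energy, at B3LYP-D3(BJ)/def2-SVP; nothing was optimised in a solvent model: the gas-phase geometries are kept, and the energy in such a model is computed on them as they are. This step's barrier stands at 11.5 kcal/mol in the gas phase and at 12.1 kcal/mol in a conductor-like polarizable continuum model of toluene; that makes a shift of +0.6 kcal/mol. Across the 166 steps counted in this class, eight of ten shifts lie from +0.4 kcal/mol to +0.8 kcal/mol, around a median of +0.6 kcal/mol; this step belongs to those counted and lies within that span. If a further step of this class is in question, to get the barrier in the conductor-like model of toluene, add 0.6 kcal/mol to the one in the gas phase; the margin that goes with the estimate is 0.2 kcal/mol (so far does the span reach from its median); what the margin covers is the shift's spread among the counted steps, not a model's error. Put to this step, the rule gives 11.5 kcal/mol plus 0.6 kcal/mol, or 12.1 kcal/mol: to the tenth the barrier computed in the conductor-like model of toluene; had nothing been added, 0.6 kcal/mol would lie between the two.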